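`Fc1ccc([C:7]#[N+:2][O-:6])cc1.COC[C:9]#[CH:5]>>COC[c:9]1[c:7](-c2ccc(F)cc2)[n:2][o:6][cH:5]1`

`C[C:7]#[N+:2][O-:6].COC[C:9]#[CH:5]>>COC[c:9]1[c:7](C)[n:2][o:6][cH:5]1`

One class holds both reactions shown: taken from left to right as drawn, either one is a 1,3-dipolar cycloaddition of a nitrile oxide to an alkyne.

Both reactions have the same alkyne on the left-hand side: C9 and C5 are joined by a triple bond, with a methoxymethyl group on C9 and a hydrogen on C5. Its partner in each reaction is a nitrile oxide, a chain of C7, N2 and O6 in which C7-N2 is drawn as a triple bond, N2 has a positive formal charge and O6 a negative one. The right-hand side of each reaction is a single molecule, an isoxazole, whose ring of five atoms runs from C9 to C7, N2, O6 and C5 and closes back on C9. This ring has two bonds that the left-hand side lacks: C7-C9 and O6-C5. No bond between labelled atoms breaks. C7-N2 and C9-C5, triple bonds on the left-hand side, stand on the right-hand side as bonds of the ring, and the formal charges on N2 and O6 are absent there.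

The one group changed is the substituent on C7: a 4-fluorophenyl group in the 4-fluorophenyl member, a methyl group in the methyl member. On both sides of each reaction this group sits directly on C7, an atom whose bonds change. On the right-hand side, C7 is the ring atom between C9 and N2. The fluorine of the 4-fluorophenyl group stands further off, para to the bond that joins that group's ring to C7.

Only the level changes; the reaction energies stay electronic and in the gas phase; either member's reaction energy is a difference between the separate, relaxed molecules of the two sides: right-hand side less left-hand side; structures are not part of the comparison: reactants and products are those optimised at B3LYP-D3(BJ)/def2-SVP for both levels; reaction energies are ranked with their signs, the more negative being the lower, and not ranked at 1.0 kcal/mol or less apart.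

The reaction energies at M06-2X/def2-TZVP are -80.4 kcal/mol (the 4-fluorophenyl member) and -79.6 kcal/mol (the methyl member), 0.8 kcal/mol from each other: no lower member is named.

The 4-fluorophenyl member has a reaction energy of -85.5 kcal/mol at ωB97M-V/def2-TZVP, the methyl member one of -84.4 kcal/mol: a difference of 1.1 kcal/mol, and the 4-fluorophenyl member lies lower.

The methyl member's reaction energy less the 4-fluorophenyl member's equals the energy of an exchange on paper, in which the methyl member's reaction runs forwards and the 4-fluorophenyl member's backwards.

On going from M06-2X/def2-TZVP to ωB97M-V/def2-TZVP the reaction energy of the 4-fluorophenyl member shifts by -5.1 kcal/mol, the one of the methyl member by -4.8 kcal/mol; the difference was +0.8 kcal/mol and becomes +1.1 kcal/mol: a change of 0.3 kcal/mol.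

Within the class (101 counted pairs from 82 reactions), signs aside, the median is 4.8 kcal/mol for a reaction energy's shift and 0.3 kcal/mol for a difference's change, and 0.8 kcal/mol bounds the change in eight pairs out of ten; a lower member is named at M06-2X/def2-TZVP in 58 pairs; at ωB97M-V/def2-TZVP that member stays lower in 51, gives way in none, and the call is too close in 7; this pair is one of the pairs counted for the class.

For a pair of the class that was not counted, the difference at ωB97M-V/def2-TZVP can be put equal to the one at M06-2X/def2-TZVP, a rule that is off by 0.8 kcal/mol or less eight times out of ten; of the 58 ranked pairs the ranking survives in 51; a difference changes by 0.3 kcal/mol in the median, a reaction energy on its own shifts by 4.8 kcal/mol: at least twice as much; the counts compare one setting with the other and give no verdict on either level.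

Carried over unchanged, this pair's difference would be off by 0.3 kcal/mol, within the 0.8 kcal/mol allowed; at M06-2X/def2-TZVP no lower member can be named, while at ωB97M-V/def2-TZVP the 4-fluorophenyl member lies lower.

How often such an estimate holds was counted on some computed cases of the class; for further cases it may hold less often.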